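`CC(=O)[N-:2]/[N+:1](C)=[N:9]/C.C/[CH:4]=[CH:6]/C>>CC(=O)[N:2]1[N:1](C)[N:9](C)[C@@H:4](C)[C@@H:6]1C`

`C/[N:9]=[N+:1](\C)[N-:2]C(=O)C(F)(F)F.C/[CH:4]=[CH:6]/C>>C[N:9]1[N:1](C)[N:2](C(=O)C(F)(F)F)[C@H:6](C)[C@H:4]1C`

The pair shown is made of two reactions of a single class: each time, from left to right as drawn, a 1,3-dipolar cycloaddition of an azimine to an alkene.

The acetyl member and the trifluoroacetyl member share their alkene and their chain of three nitrogens. On the left-hand side of each stands the alkene, with C4 and C6 joined by a double bond and a methyl group on each of these carbons, beside an azimine: the chain N2, N1, N9, with a methyl group on N1 and another on N9. N9-N1 is drawn as a double bond, N1 carries a formal positive charge and N2 a formal negative charge. On the right-hand side of each stands one molecule with a ring of five atoms: N2, N1, N9, C4 and C6. Two bonds are new there, N9-C4 and N2-C6. N9-N1 drops to a single bond, C4-C6 drops to a single bond, and the formal charges are gone. The one group changed from member to member is the group on N2: acetyl in the acetyl member, trifluoroacetyl in the trifluoroacetyl member. On both sides of each reaction, its carbonyl carbon is bonded directly to N2, an atom that gains a new bond. The swap itself sits one atom out from that carbonyl carbon: the carbon there bears three hydrogens in the acetyl member and three fluorines in the trifluoroacetyl member.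

The four reaction energies are electronic energies, computed for the gas phase; a reaction energy is, for both members, the difference between the separate, relaxed molecules of the two sides, left-hand side subtracted from right-hand side; lower means further towards the negative; at 1.0 kcal/mol or less apart, two reaction energies are too close to call; reactants and products keep the structures optimised at B3LYP-D3(BJ)/def2-SVP, at whichever level their energy is computed.

At B3LYP-D3(BJ)/def2-SVP the acetyl member shows a reaction energy of -45.5 kcal/mol, the trifluoroacetyl member one of -44.2 kcal/mol: a difference of 1.3 kcal/mol, and the acetyl member lies lower.

For the reaction energy at ωB97M-V/def2-TZVP the calculation returns -48.1 kcal/mol for the acetyl member and -46.0 kcal/mol for the trifluoroacetyl member; the acetyl member's reaction energy is the lower of the two, by 2.1 kcal/mol.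

On paper, the trifluoroacetyl member's reaction forwards and the acetyl member's backwards add up to an exchange, whose energy is the trifluoroacetyl member's reaction energy less the acetyl member's.

Between B3LYP-D3(BJ)/def2-SVP and ωB97M-V/def2-TZVP the shifts in reaction energy are -2.6 kcal/mol for the acetyl member, -1.8 kcal/mol for the trifluoroacetyl member; the difference between the two changes by 0.8 kcal/mol, from +1.3 kcal/mol to +2.1 kcal/mol.

For 300 counted pairs from 222 reactions of the class, a reaction energy shifts by 1.4 kcal/mol in the median, a difference by 0.8 kcal/mol (sizes only); eight in ten differences change by 1.4 kcal/mol at most; of 235 pairs with a lower member at B3LYP-D3(BJ)/def2-SVP, that member is still the lower at ωB97M-V/def2-TZVP in 214, the other one in none, and the call is too close in 21; the pairs counted for the class include this pair.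

On a further pair from this class, carry the difference at B3LYP-D3(BJ)/def2-SVP over unchanged; eight times out of ten the difference at ωB97M-V/def2-TZVP lies within 1.4 kcal/mol of that; in 214 of the 235 ranked pairs the lower member stays the same; one reaction energy alone shifts by 1.4 kcal/mol in the median, more than the 0.8 kcal/mol of a difference but short of double; what is measured is the change of level, not the error of either level.

Carried over unchanged, this pair's difference would be off by 0.8 kcal/mol, within the 1.4 kcal/mol allowed; the acetyl member stays the lower member, at B3LYP-D3(BJ)/def2-SVP and at ωB97M-V/def2-TZVP.

How often such an estimate holds was counted on some computed cases of the class; for further cases it may hold less often.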